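Start with what the forecaster could see, and what not. It had the two drawn molecules, the product, and the list of bonds that change; it had no energy, no length and no bond order from any calculation. You are in the same position for a moment, so look at the structures with me. Partner A is `[H]/N=[C:9](/C)[CH:4]=C`, which bears C4 and C9, and partner B is `C[CH:8]=[O:1]`, which bears O1 and C8. Put together they give `[H]/N=[C:9](/C)[O:1][C@@H:8](C)[CH:4]=C`. What has to happen? C4-C8 forms and C9-O1 forms, while C9-C4 breaks. Those four atoms, O1, C8, C4 and C9, make up a ring of four atoms at the transition state. The nitrogen and the end carbon of the vinyl group keep their double bonds in the drawn product.

How did the forecaster get from there to a barrier? The forecaster reasoned that a four-centre exchange of this kind would have poor orbital overlap. It reasoned that the bond to be broken joins two trigonal carbons and should therefore be strong and short. The forecaster thought that polarity would help somewhat, with the oxygen pairing with the imine carbon and the vinyl carbon attacking the aldehyde carbon. The small groups around the ring were expected to matter neither way. From all this the forecaster expected a barrier well above that of ordinary pericyclic steps. On geometry, the forecaster pictured an evenly reorganised ring, with the new carbon-carbon bond partly made and the old one clearly stretched. The forecaster judged that the exchange of bonds should leave the energy balance near even or mildly negative, so the saddle point should lie neither near the start nor near the end.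

Now to the calculation, geometry first. The path has a single stage. How long is the new carbon-carbon bond at the top? The optimised saddle point has C4-C8 measuring 1.80 Å at the transition state. On that distance, the forecast of 2.10 Å for C4-C8 came out 0.30 Å too long. And the bond that has to go? You begin with C9-C4 measuring 1.48 Å at the reactant end of the path, and at the top you find C9-C4 measuring 1.81 Å at the transition state. The forecast of 2.00 Å for C9-C4 came out 0.19 Å too long.

How far have the bonds come? A word on definitions: bond orders are Wiberg bond orders in the IAO basis and charges are IAO charges, at B3LYP-D3(BJ)/def2-SVP. In these terms the three forming and breaking bonds have made 46% of their change in bond order on average at the transition state. As to where the saddle point lies along the path, the blind forecast that the transition state would be central holds: the saddle point is central.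

That leaves the height. The convention is this: what follows is electronic energy at ωB97M-V/def2-TZVP on geometries from B3LYP-D3(BJ)/def2-SVP in the gas phase wherever nothing else is named, with each barrier counted from the complex of the two partners. Across the three methods, the barrier in electronic energy above the complex of the two partners in the gas phase, always with the saddle point and the minima on both sides as optimised at B3LYP-D3(BJ)/def2-SVP, comes to 80.1 kcal/mol at B3LYP-D3(BJ)/def2-SVP, 82.6 kcal/mol at M06-2X/def2-TZVP and 83.6 kcal/mol at ωB97M-V/def2-TZVP. For the height of the climb, the blind forecast of 62.0 kcal/mol for the barrier in electronic energy above the complex of the two partners at ωB97M-V/def2-TZVP//B3LYP-D3(BJ)/def2-SVP in the gas phase came out 21.6 kcal/mol too low.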